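`C/[CH:7]=[CH:3]/OC(F)(F)F.N#Cc1cccc([C:6](=[O:4])[O:1][OH:5])c1`

C3 and C7 are the two ends of the double bond: C3 carries the trifluoromethoxy group, C7 the methyl group. On the other partner, O5 is the outer peroxide oxygen and bears H5, and O1 links it to C6. C6 also holds the carbonyl oxygen O4 and sits on a ring with a cyano group meta to it. The whole step as drawn: `C/[CH:7]=[CH:3]/OC(F)(F)F.N#Cc1cccc([C:6](=[O:4])[O:1][OH:5])c1>>C[C@H:7]1[C@H:3](OC(F)(F)F)[O:5]1.N#Cc1cccc([C:6]([OH:4])=[O:1])c1`. As drawn, from left to right, this step is an epoxidation of an alkene by a peracid (the Prilezhaev reaction). So C7-O5, C3-O5 and H5-O4 form, while O5-O1 and O5-H5 break.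

What should set the height? The forecaster expected the barrier to depend on how electrophilic the transferred oxygen would be and how nucleophilic the alkene would be. An oxygen substituent would normally speed the transfer, but the forecaster reasoned that the trifluoromethyl group would pull that oxygen's lone pairs toward itself. The methyl group should add a little electron density. The forecaster judged the alkene only modestly more reactive than a simple dialkyl alkene. The cyano group should make the transferred oxygen more electrophilic and should lower the barrier. The forecaster concluded that the barrier should lie somewhat below that of a simple alkene with an aromatic peracid. The forecaster reasoned that a weak oxygen-oxygen bond and the pi part of the double bond would be traded for two strong carbon-oxygen bonds and a carbonyl-stabilized acid. The forecaster expected the step to be strongly exothermic.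

Convention for these notes: unless something else is named, barriers are counted from the separated molecules and given in electronic energy, in the gas phase, at ωB97M-V/def2-TZVP//B3LYP-D3(BJ)/def2-SVP. On that footing the calculation has a barrier of 23.1 kcal/mol above the separated molecules, in electronic energy at ωB97M-V/def2-TZVP//B3LYP-D3(BJ)/def2-SVP in the gas phase. The blind forecast of 13.0 kcal/mol for the barrier in electronic energy above the separated molecules at ωB97M-V/def2-TZVP//B3LYP-D3(BJ)/def2-SVP in the gas phase was 10.1 kcal/mol too low.

Now up the ladder of energies. The first rung is a barrier of 23.1 kcal/mol above the separated molecules, in electronic energy with zero-point energy at ωB97M-V/def2-TZVP//B3LYP-D3(BJ)/def2-SVP in the gas phase. The next rung is a barrier of 23.1 kcal/mol above the separated molecules, in enthalpy at ωB97M-V/def2-TZVP//B3LYP-D3(BJ)/def2-SVP in the gas phase. Then comes a barrier of 34.9 kcal/mol above the separated molecules, in free energy (harmonic, 1 atm) at ωB97M-V/def2-TZVP//B3LYP-D3(BJ)/def2-SVP in the gas phase.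

The treatment of low modes after Grimme gives each vibration an entropy between that of a harmonic oscillator and that of a free rotor, closer to the rotor the softer the vibration, while zero-point energy and enthalpy stay harmonic. With that treatment the step shows a barrier of 36.9 kcal/mol above the separated molecules, in free energy (low modes after Grimme, 1 atm) at ωB97M-V/def2-TZVP//B3LYP-D3(BJ)/def2-SVP in the gas phase. The other standard state brings a barrier of 33.0 kcal/mol above the separated molecules, in free energy (harmonic, 1 M) at ωB97M-V/def2-TZVP//B3LYP-D3(BJ)/def2-SVP in the gas phase. Its counterpart is a barrier of 35.0 kcal/mol above the separated molecules, in free energy (low modes after Grimme, 1 M) at ωB97M-V/def2-TZVP//B3LYP-D3(BJ)/def2-SVP in the gas phase.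

The other starting point is the minimum at the reactant end of the path. From that zero the calculation has a barrier of 27.2 kcal/mol above the complex of the two partners, in electronic energy at ωB97M-V/def2-TZVP//B3LYP-D3(BJ)/def2-SVP in the gas phase. The same saddle point also shows a barrier of 27.1 kcal/mol above the complex of the two partners, in free energy (harmonic, 1 atm) at ωB97M-V/def2-TZVP//B3LYP-D3(BJ)/def2-SVP in the gas phase. Its counterpart is a barrier of 27.0 kcal/mol above the complex of the two partners, in free energy (low modes after Grimme, 1 atm) at ωB97M-V/def2-TZVP//B3LYP-D3(BJ)/def2-SVP in the gas phase.

Next, how far apart the two zeros lie. Counted from the complex of the two partners the barrier in electronic energy at B3LYP-D3(BJ)/def2-SVP in the gas phase is 7.1 kcal/mol higher than counted from the separated molecules. One caution: in a basis of this size each partner borrows the other's basis functions once the two are close, which lowers the complex and the transition state by a few kcal/mol against the separated molecules (basis-set superposition).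

Now where the step leads. The path shows a reaction energy of -58.0 kcal/mol between the minima at the two ends of the path, in electronic energy at ωB97M-V/def2-TZVP//B3LYP-D3(BJ)/def2-SVP in the gas phase. The geometry calculation has a reaction energy of -57.0 kcal/mol between the minima at the two ends of the path, in electronic energy at B3LYP-D3(BJ)/def2-SVP in the gas phase. The two sides show a reaction energy of -55.5 kcal/mol between the separate, relaxed molecules of the two sides, in electronic energy at ωB97M-V/def2-TZVP//B3LYP-D3(BJ)/def2-SVP in the gas phase. The blind forecast of -57.0 kcal/mol for the reaction energy in electronic energy between the separate, relaxed molecules of the two sides at ωB97M-V/def2-TZVP//B3LYP-D3(BJ)/def2-SVP in the gas phase was 1.5 kcal/mol too low, which counts as a hit.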